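`CC(C)/[N:9]=[CH:3]/[O:2][C:7](C)=O>>CC(C)[N:9]([C:7](C)=O)[CH:3]=[O:2]`

`C[C:7](=O)[O:2]/[CH:3]=[N:9]/c1ccc(Br)cc1>>C[C:7](=O)[N:9](c1ccc(Br)cc1)[CH:3]=[O:2]`

The pair shown is made of two reactions of a single class: each time, from left to right as drawn, a Mumm rearrangement.

Both reactions have the same four labelled atoms at their centre: N9, C3, O2 and C7, with C7 the carbonyl carbon of an acetyl group. Each left-hand side is a single molecule in which this acetyl group stands on O2, and O2 is joined to C3, a carbon bearing one hydrogen and doubly bonded to N9. Each right-hand side is also a single molecule: N9 carries the acetyl group and a formyl group, whose carbon is C3 and whose oxygen is O2. The right-hand side therefore has a new bond, N9-C7, and O2-C7 is gone. C3-O2 rises to a double bond, and C3-N9 drops to a single bond. The one group that is changed stands on N9, on the left-hand and the right-hand side alike, and so sits directly on an atom whose bonds change. In the isopropyl member it is an isopropyl group, attached through its central carbon. In the 4-bromophenyl member it is a 4-bromophenyl group, attached through a ring carbon, with the bromine further off, at the para position of the ring.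

Neither kind of energy has structures of its own: structures and harmonic frequencies are those of B3LYP-D3(BJ)/def2-SVP; both reaction energies are defined alike: the difference between the reactant and the product, each at its lowest located minimum, with the left-hand side subtracted; reaction energies are ranked with their signs, the more negative being the lower, and not ranked at 1.0 kcal/mol or less apart; only the kind of energy changes; level and medium stay B3LYP-D3(BJ)/def2-SVP and the gas phase; free energy is meant at 298.15 K, with each molecule as an ideal gas at 1 atm.

For the reaction energy in electronic energy the calculation returns -16.6 kcal/mol for the isopropyl member and -13.1 kcal/mol for the 4-bromophenyl member: a difference of 3.5 kcal/mol, and the isopropyl member lies lower.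

The isopropyl member has a reaction energy of -14.5 kcal/mol in free energy, the 4-bromophenyl member one of -12.3 kcal/mol; the two differ by 2.2 kcal/mol, with the isopropyl member the lower.

On paper, the 4-bromophenyl member's reaction forwards and the isopropyl member's backwards add up to an exchange, whose energy is the 4-bromophenyl member's reaction energy less the isopropyl member's.

As the kind of energy changes, the isopropyl member's reaction energy shifts by +2.1 kcal/mol, the 4-bromophenyl member's by +0.8 kcal/mol; the difference was +3.5 kcal/mol and becomes +2.2 kcal/mol: a change of 1.3 kcal/mol.

For 141 counted pairs from 117 reactions of the class, a reaction energy shifts by 1.6 kcal/mol in the median, a difference by 0.6 kcal/mol (sizes only); eight in ten differences change by 1.0 kcal/mol at most; 100 pairs can be ranked in electronic energy, and in free energy the ranking is unchanged in 95, reversed in none and lost, as too close, in 5; this pair was itself counted for the class.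

On a further pair from this class, the difference in free energy can be put equal to the one in electronic energy, a rule that is off by 1.0 kcal/mol or less eight times out of ten; the ranking is kept in 95 of 100 ranked pairs; one reaction energy alone shifts by 1.6 kcal/mol in the median, at least double the 0.6 kcal/mol of a difference; agreement between the two settings is counted; the accuracy of the harmonic treatment is a separate matter.

This pair's own difference changes by 1.3 kcal/mol between the two settings, outside the rule's 1.0 kcal/mol; the ranking is the same both times: the isopropyl member lies lower in electronic energy and in free energy.

How often such an estimate holds was counted on some computed cases of the class; for further cases it may hold less often.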